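Bonds to make and break in `COC(OC)[C:6](C)(C)[C:5](=[O:9])[N-:1][Br:2]>>COC(OC)[C:6](C)(C)[N:1]=[C:5]=[O:9].[Br-:2]`: C6-N1 forms, C6-C5 breaks, N1-Br2 breaks. As drawn, from left to right, this step is a Hofmann rearrangement of an N-haloamide anion to an isocyanate and a halide ion.

Reading the drawing atom by atom. The reactant is an anion: N1 carries the formal negative charge and is bonded to Br2 and to C5. C5 is the carbonyl carbon, with O9 on it, and its remaining neighbour is C6. C6 is a quaternary carbon: two methyl groups, one carbon bearing two methoxy groups, and C5. None of the methyl or methoxy groups changes anywhere in the drawing. On the product side, C6 is bonded to N1, and the chain runs N1, C5, O9 with two double bonds at C5. Br2 has gone off as a free bromide ion and takes the negative charge with it. C5-N1 rises to a double bond.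

Counting neighbours helps me here. C5 has three in the reactant (N1, O9, C6) and two in the product (N1, O9). N1 has two on each side of the arrow: C5 and Br2 in the reactant, C5 and C6 in the product. So C6 has to shift from C5 to its neighbour N1, and the bond to Br2 breaks in the same step. The drawing alone leaves open where on the path the energy peaks and in what sequence the bonds move.

Two conventions for everything below. The setting, unless another is named: electronic energy, B3LYP-D3(BJ)/ma-def2-SVP (with p functions on hydrogen), a conductor-like polarizable continuum model of water, with a barrier measured from the minimum at the reactant end of the path; the geometries were optimised in that medium too. Also, the charges are IAO charges and the bond orders are of Wiberg's kind, in the IAO basis.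

Along the path now, from the reactant end. Look at C6-N1, C6-C5 and N1-Br2: 26% of the way along the stretch of the path in which the bonds change, the electronic energy at B3LYP-D3(BJ)/ma-def2-SVP (with p functions on hydrogen) in a conductor-like polarizable continuum model of water lies 13.3 kcal/mol above the minimum at the reactant end of the path; C6-N1 measures 2.29 Å (bond order 0.11), C6-C5 measures 1.75 Å (0.66), N1-Br2 measures 2.39 Å (0.59).

Where does the transition state lie? The transition state comes at 37% of the stretch of the path in which the bonds change. How high is that saddle point? The calculation gives a 15.6 kcal/mol barrier above the minimum at the reactant end of the path, in electronic energy at B3LYP-D3(BJ)/ma-def2-SVP (with p functions on hydrogen) in a conductor-like polarizable continuum model of water. Beside it stands a 20.7 kcal/mol barrier above the minimum at the reactant end of the path, in electronic energy at ωB97M-V/def2-TZVP//B3LYP-D3(BJ)/ma-def2-SVP (with p functions on hydrogen) in a conductor-like polarizable continuum model of water.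

How do the three bonds stand at the transition state, counted by bond order? At the transition state the three forming and breaking bonds stand, on average, at 43% of their change in bond order; under 40% counts as early and over 60% as late, so it is central; the per cent of the stretch measures something else, the place on the way.

Do the bonds change together or one after the other? Along the path C6-C5 changes before C6-N1, and along the path C6-N1 lags behind N1-Br2. The path runs in one stage. Bond by bond, N1-Br2 reaches half of its change at 32% of the stretch of the path in which the bonds change, C6-C5 reaches half of its change at 39% of that stretch and C6-N1 reaches half of its change at 61% of that stretch.

Then back to C6-N1, with C6-C5 and N1-Br2 beside it: 98% of the way along the stretch of the path in which the bonds change, the electronic energy at B3LYP-D3(BJ)/ma-def2-SVP (with p functions on hydrogen) in a conductor-like polarizable continuum model of water lies 27.3 kcal/mol below the minimum at the reactant end of the path; C6-N1 measures 1.53 Å (bond order 0.84), C6-C5 measures 2.20 Å (0.05), N1-Br2 measures 3.15 Å (0.01).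

The path goes on beyond the point at 98% of that stretch: the energy there is still 20.5 kcal/mol above the minimum at the product end of the path. In the calculation the step has a -47.8 kcal/mol reaction energy between the minima at the two ends of the path, in electronic energy at B3LYP-D3(BJ)/ma-def2-SVP (with p functions on hydrogen) in a conductor-like polarizable continuum model of water.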